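The bonds to make and break go by the labels in `C[c:2]1[cH:1][c:9](O)[c:6](N)[nH:5]1>>C[C@:2]12[CH:1]=[C:9](O)[C@@:6]1(N)[NH:5]2`. Sorted by what happens to the bonds, this step stands with steps that start from one molecule, from two public data sets, recomputed alike, in which likewise a carbon-carbon bond forms, an aromatic carbon-carbon bond becomes a double bond, two aromatic carbon-carbon bonds become single bonds and two aromatic carbon-nitrogen bonds become single bonds. Of a structure only the changing bonds, and which of them have an atom in common, decide on membership; 9 non-hydrogen atoms is the largest member's size. C6-C2 is the one bond that has to form, and it runs across the ring between the two carbons attached to N5. C6-C9 drops to a single bond, C2-C1 drops to a single bond, N5-C2 drops to a single bond, N5-C6 drops to a single bond, and C9-C1 rises to a double bond. No bond is lost outright: every other change is a change of bond order. The reactant is a substituted pyrrole, one molecule with one five-membered ring. N5 carries a hydrogen, C2 the methyl group, C1 a hydrogen, C9 the hydroxyl group and C6 the amino group. The product is a fused bicycle: a three-membered ring of C2, C6 and N5 shares C6-C2 with a four-membered ring of C2, C1, C9 and C6. C2 now bears the methyl group, C1, N5 and C6. C6 bears the amino group, C9, N5 and C2. C9 bears the hydroxyl group on the new double bond to C1, making this part of the product an enol. Electronic energies in the gas phase, barriers from the minimum at the reactant end of the path; both levels on geometries from B3LYP-D3(BJ)/def2-SVP. 96.3 kcal/mol at B3LYP-D3(BJ)/def2-SVP, 95.9 kcal/mol at ωB97M-V/def2-TZVP: this step's barrier moves by -0.4 kcal/mol between the two. Eight of ten of the 60 steps of its class computed alike show a move between -3.5 kcal/mol and -1.8 kcal/mol, with a median of -2.7 kcal/mol: this step lies over the upper end of that span. For a next step computed alike expect the barrier at ωB97M-V/def2-TZVP within 0.9 kcal/mol of its barrier at B3LYP-D3(BJ)/def2-SVP plus the class's median: in the class itself that held for eight of ten or more of the steps. This step's own barriers, 96.3 kcal/mol at B3LYP-D3(BJ)/def2-SVP and 95.9 kcal/mol at ωB97M-V/def2-TZVP, differ by 0.4 kcal/mol; once the median is added the distance is 2.3 kcal/mol (the sum: 93.6 kcal/mol): outside the allowance; for this one step adding the median widens the miss. This step is itself among the 60 steps counted.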